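Substituents first, in `C/[CH:9]=[CH:1]/[CH2:2][O:5]/[CH:4]=[CH:6]/F>>C[C@H:9]([CH:1]=[CH2:2])[C@H:6](F)[CH:4]=[O:5]`: C9 carries a methyl group and C6 carries a fluorine, and these two carbons are the ends of a six-atom chain running C9, C1, C2, O5, C4, C6. Next to the methyl end, C9 is double-bonded to C1, and C1 leads to the methylene carbon C2. C2 is attached to the ether oxygen O5. On the other side of O5 sits C4, double-bonded to the fluorine-bearing C6. So the skeleton is an allyl vinyl ether with one substituent at each terminus. Both double bonds are drawn trans. No atom carries a formal charge on either side of the arrow.

Now the product side. C6 and C9 are bonded to each other. C6 holds the fluorine, a hydrogen and the aldehyde carbon C4. C9 holds the methyl group, a hydrogen and a vinyl group made of C1 and C2. C2 keeps its two hydrogens and becomes the methylene end of that vinyl group, while O5 is attached to C4 alone, as the aldehyde oxygen. This is a Claisen rearrangement. C6-C9 forms and O5-C2 breaks. C4-O5 rises to a double bond, and C2-C1 rises to a double bond. C6-C4 drops to a single bond, and C1-C9 drops to a single bond. C6 and C9 each bear four different groups in the product, so the drawing has two adjacent stereocentres, both specified. All six bond changes belong to the same step. At the saddle point the six reacting atoms form a ring, and its shape is a chair.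

No structure was relaxed in a solvent: each number there rests on single points at the gas-phase geometries and is set against the gas phase; energies are electronic, at B3LYP-D3(BJ)/def2-SVP, the barrier counted from the minimum at the reactant end of the path; 0.5 kcal/mol or less counts as about the same. The calculation gives this rearrangement a barrier of 21.8 kcal/mol in the gas phase. With the conductor-like model, acetonitrile lowers the barrier by 0.9 kcal/mol; toluene lowers it by 0.5 kcal/mol: the second counts as about the same as in the gas phase. With SMD, acetonitrile lowers the barrier by 0.7 kcal/mol; toluene lowers it by 0.4 kcal/mol: the second counts as about the same as in the gas phase. Which of the two continuum models is used, the conductor-like one or SMD, moves the barrier by no more than 0.5 kcal/mol for either solvent. The charges are IAO charges. The labelled atoms are C1, C2, C4, C6, C9 and O5, the six atoms of the chain from the methyl-bearing carbon to the fluorine-bearing carbon, and at them C6-C9 forms, O5-C2 breaks, C4-O5 rises to a double bond, C2-C1 rises to a double bond, C6-C4 drops to a single bond and C1-C9 drops to a single bond. Signs aside, the labelled atoms bear 0.25 e more charge at the transition state than at the reactant end of the path. Take 100 steps computed alike whose labelled atoms bear over 0.10 e more charge, signs aside, at the transition state: acetonitrile in the conductor-like model lowers the barrier in 64 of them, leaves it about the same in 20 and raises it in 16; this step is among the 64 with the lower barrier; in SMD acetonitrile lowers this step's barrier.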